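Study notes on one step, starting at the reactant end of the path. The reactant is `c1coc(C[C:6](Cc2ncco2)=[O+:1][O-:5])n1`. Each of its two arms is a methylene group that ends in the same five-membered ring, with one oxygen and one nitrogen among the ring atoms. The two arms are identical as drawn. C6 holds three bonded neighbours on the left: two methylene carbons and O1. C6 is double-bonded to O1, O1 carries a formal plus charge, and O1 is joined to O5, which carries a formal minus charge. So the molecule is neutral overall, with the two charges on neighbouring oxygens.

The full reaction as drawn: `c1coc(C[C:6](Cc2ncco2)=[O+:1][O-:5])n1>>c1coc(C[C:6]2(Cc3ncco3)[O:5][O:1]2)n1`.

As drawn, from left to right, this step is a closure of a carbonyl oxide to a dioxirane.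

The right-hand side holds a new three-membered ring, next to the two five-membered rings of the arms. Reading the two sides against each other: C6-O5 forms, and C6-O1 drops to a single bond. The oxygen-oxygen bond is drawn on both sides, and the arms are drawn alike on both sides. O1 is bonded to both C6 and O5, so C6-O5 closes across two atoms that already share a neighbour. On the right, C6 is bonded to four atoms: two methylene carbons and two oxygens.

Two conventions for everything below. Barriers are counted from the minimum at the reactant end of the path; unless something else is named they are given in electronic energy, in the gas phase, at B3LYP-D3(BJ)/def2-SVP. By bond order is meant the Wiberg bond order in the IAO basis, by charge the IAO charge.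

The bond to watch is C6-O5. 3% into the stretch of the path in which the bonds change, the electronic energy at B3LYP-D3(BJ)/def2-SVP in the gas phase stands at 23.1 kcal/mol above the minimum at the reactant end of the path; C6-O5 is 2.02 Å long (bond order 0.36).

Where does the transition state lie? The transition state comes at 5% of the stretch of the path in which the bonds change.

How high is it? The calculation puts the step at a 23.2 kcal/mol barrier in electronic energy above the minimum at the reactant end of the path at B3LYP-D3(BJ)/def2-SVP in the gas phase. Beside it stands a 21.0 kcal/mol barrier in electronic energy above the minimum at the reactant end of the path at ωB97M-V/def2-TZVP//B3LYP-D3(BJ)/def2-SVP in the gas phase.

How far has the bond change come at the transition state? Judged by how far the bond change has come at the transition state, 10% (under 40% early, over 60% late), the transition state is early; the per cent of the stretch says where it lies on the way, which is another measure. The path runs in one stage.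

At what point of the stretch does C6-O5 reach its midway mark? C6-O5 is half changed at 41% of the stretch of the path in which the bonds change.

What do the length and bond order of C6-O5 come to further along? 77% into the stretch of the path in which the bonds change, the electronic energy at B3LYP-D3(BJ)/def2-SVP in the gas phase stands at 2.4 kcal/mol above the minimum at the reactant end of the path; C6-O5 is 1.59 Å long (bond order 0.82).

The point at 77% of that stretch is not the path's end: its energy stands 20.7 kcal/mol above the minimum at the product end of the path. The step has a reaction energy in electronic energy between the minima at the two ends of the path at B3LYP-D3(BJ)/def2-SVP in the gas phase that comes to -18.3 kcal/mol.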